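I start with what is drawn. The reactant is `C[C:3]1(C)[O:8][CH2:5]1`. It holds a three-membered ring of C3, C5 and O8. C3 carries two methyl groups and no hydrogen. C5 carries two hydrogens, and H5 is one of them. O8 bridges the two carbons. The product is `C[CH:3](C)[O+:8]=[CH-:5]`. It is an open chain. The former H5 now sits on C3, between the two methyl groups. O8 is drawn with a positive charge and a double bond to C5. C5 is drawn with a negative charge and keeps a single hydrogen.

I list the changes. C3-C5 breaks, so the ring opens. C5-H5 breaks. C3-H5 forms. C5-O8 rises to a double bond. O8 stays joined to C3 throughout. H5, C3 and C5 are the three atoms that make a ring at the transition state, and C5-O8 lies outside that ring.

What would one expect from the structures alone? A forecaster reasoned that the ring bond between the carbons should stretch first. It reasoned that the two methyl groups would steady positive charge growing on C3, while the lone pair of O8 would lean toward C5. Only then, the forecaster thought, would H5 become mobile and slide across as a hydride. It expected the cleavage to come before the hydrogen transfer, so the path should show two stages over a single transition state. The forecaster judged the product to be a costly, carbene-like species, so the transition state should sit late. The barrier was expected to be very high, since the forecaster thought that little would pay for the broken carbon-carbon bond.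

Now I walk the path. I fix my conventions before I look at anything: what follows is electronic energy at B3LYP-D3(BJ)/def2-SVP in the gas phase wherever nothing else is named, with each barrier counted from the minimum at the reactant end of the path. Also, the bond orders are of Wiberg's kind, in the IAO basis.

I pick a point in the middle of the stretch. I watch H5 between its two carbons, and the gap between C3 and C5. There, 51% into the stretch of the path in which the bonds change, the electronic energy at B3LYP-D3(BJ)/def2-SVP in the gas phase stands at 79.9 kcal/mol above the minimum at the reactant end of the path; C3-H5 is 1.23 Å long (bond order 0.55), C5-H5 is 1.43 Å long (0.34), C3-C5 is 1.86 Å long (0.43).

Where is the top? The calculation places an 80.6 kcal/mol barrier in electronic energy above the minimum at the reactant end of the path at B3LYP-D3(BJ)/def2-SVP in the gas phase. Beside it stands a 78.2 kcal/mol barrier in electronic energy above the minimum at the reactant end of the path at ωB97M-V/def2-TZVP//B3LYP-D3(BJ)/def2-SVP in the gas phase. On the height, the blind forecast of 72.0 kcal/mol for the barrier in electronic energy above the minimum at the reactant end of the path at B3LYP-D3(BJ)/def2-SVP in the gas phase was 8.6 kcal/mol too low.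

Next question: where does the transition state lie on the stretch? The transition state lies at 62% of the stretch of the path in which the bonds change. The blind forecast that the transition state would be late holds: judged by how far the bond changes have come, the transition state is late.

Now the sequence of the bonds. I take them one at a time. C3-C5 reaches half of its change at 44% of the stretch of the path in which the bonds change. C3-H5 reaches half of its change at 46% of that stretch. C5-H5 reaches half of its change at 43% of that stretch. As for which goes when, the blind forecast that C3-C5 would change before C3-H5 along the path stays open: the calculation does not settle it. At the saddle point itself, C3-H5 and C3-C5 are about equally far along at the transition state. The number of stages is a separate matter: the blind forecast that the path would run in two stages does not hold: along the path the bonds change in one stage.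

I finish at the product end of the stretch. I look at the former H5 on C3, at the distance from H5 back to C5, and at the opened ring. The computed path shows that 99% into the stretch of the path in which the bonds change, the electronic energy at B3LYP-D3(BJ)/def2-SVP in the gas phase stands at 76.0 kcal/mol above the minimum at the reactant end of the path; C3-H5 is 1.11 Å long (bond order 0.88), C5-H5 is 1.95 Å long (0.04), C3-C5 is 2.08 Å long (0.13).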